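As drawn, `C[C:8](O)([OH:1])[CH2:2]N` carries on C8 a methyl group, two hydroxyl groups and the methylene carbon C2, which in turn bears the amino group. One of the hydroxyl groups is O1 with its hydrogen H1. The partner `[O:7]=[CH2:4]` is a carbonyl compound in which C4 holds two hydrogens and is doubly bonded to O7. To reach `C[C:8](O)=[O:1]` and `N[CH2:2][CH2:4][OH:7]`, C4-C2 forms and O7-H1 forms, while C2-C8 breaks and H1-O1 breaks. In the drawn structures C8-O1 rises to a double bond and C4-O7 drops to a single bond. The reacting atoms form a ring of six atoms at the transition state. Three questions are open. How long are the four forming and breaking bonds at the saddle point? Which of them has come further, the carbon-carbon pair or the pair that holds the hydrogen? And how high is the barrier in each direction?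

The energies are electronic energies at B3LYP-D3/TZVP in the gas phase, each side as the set optimised it, each molecule on its own: the energies and the saddle point come from the RGD1 data set, which assigned the saddle point to this reaction with a trained classifier and reports no path followed from it at a DFT level. Ours are the bond orders (Wiberg, IAO basis) and the IAO charges, at B3LYP-D3(BJ)/def2-SVP on the set's geometries.

The optimised saddle point has C4-C2 at 2.26 Å and O7-H1 at 1.64 Å and C2-C8 at 2.37 Å and H1-O1 at 1.01 Å at the transition state. On the carbon-carbon pair, C2-C8 has made 65% of its change in bond order, and C4-C2 has made 38% of its change in bond order. For the hydrogen between the two oxygens, H1-O1 has made 19% of its change in bond order, and O7-H1 has made 16% of its change in bond order. Set against each other, C2-C8 is further along than H1-O1 at the transition state, and H1-O1 and O7-H1 are about equally far along at the transition state. The calculation also finds that on average the four forming and breaking bonds stand at 35% of their change in bond order at the transition state, and the saddle point is early. The spread among the four bonds is expressed by a synchronicity of 0.67 at the transition state.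

The energies come next. The forward direction has a barrier of 51.8 kcal/mol above the separate reactants. The comparison of the two sides yields a reaction energy that comes to -14.2 kcal/mol. For the back reaction the computed figure is a reverse barrier above the separate products that comes to 66.1 kcal/mol.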